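`CC(C)(C)[N+:8](=[CH2:7])[O-:2].c1coc([C:9]#[CH:3])n1`

What does exchanging the group on C9 of the alkyne, oxazol-2-yl for cyanomethyl, do to the barrier and the transition state of its cycloaddition with a nitrone?

The oxazol-2-yl reaction is drawn as `CC(C)(C)[N+:8](=[CH2:7])[O-:2].c1coc([C:9]#[CH:3])n1>>CC(C)(C)[N:8]1[CH2:7][C:9](c2ncco2)=[CH:3][O:2]1`. The nitrone `[CH2:7]=[N+:8]([O-:2])C(C)(C)C` carries a tert-butyl group on N8, and its reacting ends are C7 and O2. Two bonds form, C7-C9 and O2-C3, so a ring of five atoms closes. The alkyne `[CH:3]#[C:9]c1ncco1` has the oxazol-2-yl ring bound directly to C9. The alkyne `[CH:3]#[C:9]CC#N` has the cyanomethyl group there, with a methylene between C9 and the cyano group. The one change sits on C9, an atom that gains a bond, and C3 carries a hydrogen in both alkynes.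

The forecaster reasoned that the cyano group of the cyanomethyl member would act inductively and could not conjugate with the triple bond. It argued that the oxazol-2-yl ring would conjugate directly with the triple bond and would lower the relevant unoccupied orbital of the alkyne. The forecaster reasoned that the ring carbon between nitrogen and oxygen would accept electron density during formation of C7-C9. The forecaster concluded that the oxazol-2-yl alkyne would have the lower barrier, and it judged that the margin would be clear.

For the energies, unless something else is named, barriers are counted from the separated molecules and given in electronic energy, in the gas phase, at ωB97M-V/def2-TZVP//B3LYP-D3(BJ)/def2-SVP. The blind forecast that the oxazol-2-yl member would have the lower barrier holds: the barrier in electronic energy above the separated molecules at ωB97M-V/def2-TZVP//B3LYP-D3(BJ)/def2-SVP in the gas phase for the cyanomethyl member, 10.6 kcal/mol, is higher than that for the oxazol-2-yl member, 7.4 kcal/mol. On the size of the gap, the blind forecast of 2.5 kcal/mol for the gap by which the oxazol-2-yl member would lie below the other, both barriers taken in electronic energy above the separated molecules at ωB97M-V/def2-TZVP//B3LYP-D3(BJ)/def2-SVP in the gas phase, came out 0.7 kcal/mol too small, which counts as a hit. Computed from one member to the other, the barrier in electronic energy above the separated molecules at ωB97M-V/def2-TZVP//B3LYP-D3(BJ)/def2-SVP in the gas phase of the oxazol-2-yl member lies 3.2 kcal/mol below that of the cyanomethyl member.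

Each member's transition state comes next. The group stands on C9. The bonds to ask about are C7-C9, at that atom, and then O2-C3. Bond orders are Wiberg bond orders in the IAO basis, at B3LYP-D3(BJ)/def2-SVP. For these two bonds, the two members are about the same in the C7-C9 distance, the O2-C3 distance, the share of its change in bond order that C7-C9 has made and the share of its change in bond order that O2-C3 has made, all at the transition state. C7-C9 and O2-C3 are about equally far along at the transition state of the oxazol-2-yl member, and at the transition state of the cyanomethyl member, C7-C9 and O2-C3 are about equally far along. On the position along the path, the transition state is early in both members.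

The step ends at `CC(C)(C)N1CC(c2ncco2)=CO1` and `CC(C)(C)N1CC(CC#N)=CO1`. Computed for these products, the reaction energy in electronic energy between the separate, relaxed molecules of the two sides at ωB97M-V/def2-TZVP//B3LYP-D3(BJ)/def2-SVP in the gas phase for the cyanomethyl member, -52.3 kcal/mol, is higher than that for the oxazol-2-yl member, -56.4 kcal/mol. Finally, in the calculation, the barrier in electronic energy above the separated molecules at B3LYP-D3(BJ)/def2-SVP in the gas phase for the oxazol-2-yl member, 2.8 kcal/mol, is lower than that for the cyanomethyl member, 5.3 kcal/mol.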